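`O=C1CC[N+:3](=[CH2:4])[N-:8]1.COC(=O)O[CH:9]=[CH2:7]>>COC(=O)O[C@H:9]1[CH2:4][N:3]2CCC(=O)[N:8]2[CH2:7]1`

`O=C1CC[N+:3](=[CH2:4])[N-:8]1.C[CH:9]=[CH2:7]>>C[C@@H:9]1[CH2:4][N:3]2CCC(=O)[N:8]2[CH2:7]1`

As drawn, from left to right, either reaction is a 1,3-dipolar cycloaddition of an azomethine imine to an alkene.

Same azomethine imine in the methoxycarbonyloxy member and the methyl member, and its description only needs writing once. It is a five-membered ring holding a carbonyl group, two ring methylenes and two adjacent ring nitrogens. N3 carries the formal plus charge and a double bond out of the ring to the methylene carbon C4. N8 carries the formal minus charge and stands next to the carbonyl carbon. The alkene partner has its double bond between C9 and C7, and C7 is a bare methylene end. Two bonds form in both reactions: C4-C9 and N8-C7. C4-N3 drops to a single bond, and C9-C7 drops to a single bond. The one thing changed is the group on C9: a methoxycarbonyloxy group, bound through an oxygen, in the methoxycarbonyloxy member, and a methyl group in the methyl member. That group stands directly on a reacting atom, C9, one end of the new C4-C9 bond. The new ring runs through N3, C4, C9, C7 and N8. Each product is a neutral bicycle of two five-membered rings sharing the nitrogen-nitrogen bond, with the varied group on its ring carbon.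

Each structure is the one optimised at B3LYP-D3(BJ)/def2-SVP, whatever the level of its energy; the barriers are given in electronic energy, in the gas phase; which barrier is the lower is said only for gaps over 1.0 kcal/mol; either member's barrier starts from the separated molecules. The members are compared by their endo transition states, and the exo ones are left out.

For the methoxycarbonyloxy member the barrier at M06-2X/def2-TZVP is 11.3 kcal/mol, for the methyl member it is 13.4 kcal/mol: the two lie 2.1 kcal/mol apart, and the methoxycarbonyloxy member has the lower barrier.

The methoxycarbonyloxy member comes to a barrier of 10.1 kcal/mol at ωB97M-V/def2-TZVP, the methyl member to one of 12.6 kcal/mol: the methoxycarbonyloxy member has the lower barrier, by 2.5 kcal/mol.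

With the change of level the methoxycarbonyloxy member's barrier moves by -1.2 kcal/mol and the methyl member's by -0.8 kcal/mol; the gap, the methyl member's barrier less the methoxycarbonyloxy member's, goes from +2.1 kcal/mol to +2.5 kcal/mol: a move of 0.4 kcal/mol.

Across 242 counted pairs of 267 reactions in this class, barriers move by 0.7 kcal/mol in the median, gaps by 0.2 kcal/mol, each taken without its sign; in eight of ten pairs the gap moves by 0.4 kcal/mol at most; taken over the 189 pairs whose gap is called at M06-2X/def2-TZVP: the same order at ωB97M-V/def2-TZVP in 182, the other order in none, too close to call in 7; the class's count takes in this pair too.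

If a further pair of this class is in question, the estimate of the gap at ωB97M-V/def2-TZVP is the gap at M06-2X/def2-TZVP, to within 0.4 kcal/mol in eight cases of ten; the barriers themselves move at least twice as far: 0.7 kcal/mol in the median against 0.2 kcal/mol; the 0.4 kcal/mol comes from the spread of the gaps' moves and says nothing of the error of either level.

This pair's gap moves by 0.4 kcal/mol, within the allowance of 0.4 kcal/mol; and the order stands: the lower barrier is the methoxycarbonyloxy member's at M06-2X/def2-TZVP and at ωB97M-V/def2-TZVP.

How often such an estimate holds was counted on some computed cases of the class; for further cases it may hold less often.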